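`N#C[C:4]#[N+:1][O-:9].O=C1CC[CH:8]=[C:6]1Br>>N#C[C:4]1=[N:1][O:9][C@@H:8]2CCC(=O)[C@:6]12Br`

`N#C[C:4]#[N+:1][O-:9].C[C:6]1=[CH:8]CCC1=O>>C[C@:6]12C(=O)CC[C@H:8]1[O:9][N:1]=[C:4]2C#N`

The two reactions shown share their class: either one, taken from left to right as drawn, is a 1,3-dipolar cycloaddition of a nitrile oxide to an alkene.

Same frame in the bromo member and the methyl member: each left-hand side holds two separate molecules, and one of them is the identical nitrile oxide, the chain of O9, N1 and C4, with a cyano group on C4, N1 formally positive and O9 formally negative. The other molecule is a five-membered carbocyclic ketone with a C6-C8 double bond, C6 bonded directly to the carbonyl carbon. Each right-hand side is one molecule: two five-membered rings sharing C6-C8, the original carbocycle and a new ring running through C4, N1, O9, C8 and C6. In both members, C4-C6 and O9-C8 are the new bonds. C6-C8 drops to a single bond, and C4-N1, drawn triple on the left, is drawn double on the right. The formal charges on N1 and O9 are gone. The one changed group: the bromo member has a bromine atom on C6, the methyl member a methyl group there. So it stands directly on an atom whose bonds change, on both sides of the arrow. It is one bond away from C8 on each side and, on the right, one bond away from C4 as well.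

Only the level changes; the reaction energies stay electronic and in the gas phase; either member's reaction energy is a difference between the separate, relaxed molecules of the two sides: right-hand side less left-hand side; the four numbers rest on the structures optimised at B3LYP-D3(BJ)/def2-SVP; reaction energies are ranked with their signs, the more negative being the lower, and not ranked at 1.0 kcal/mol or less apart.

For the reaction energy at M06-2X/def2-TZVP the calculation returns -39.8 kcal/mol for the bromo member and -42.4 kcal/mol for the methyl member; the difference comes to 2.6 kcal/mol, and the lower value belongs to the methyl member.

Taken at ωB97M-V/def2-TZVP, the reaction energy is -44.9 kcal/mol in the bromo member's case and -46.9 kcal/mol in the methyl member's, so that the methyl member lies 2.0 kcal/mol lower.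

The difference, the methyl member's reaction energy less the bromo member's, is what a formal exchange would cost or give: the methyl member's reaction forwards together with the bromo member's backwards.

On going from M06-2X/def2-TZVP to ωB97M-V/def2-TZVP the reaction energy of the bromo member shifts by -5.1 kcal/mol, the one of the methyl member by -4.5 kcal/mol: the difference goes from -2.6 kcal/mol to -2.0 kcal/mol, a change of 0.6 kcal/mol.

The count for this class covers 865 pairs built from 961 reactions: this change of level shifts a reaction energy by 4.3 kcal/mol and the difference within a pair by 0.3 kcal/mol, median sizes; in eight pairs out of ten the difference changes by at most 0.7 kcal/mol; ranking is possible at M06-2X/def2-TZVP for 595 pairs: at ωB97M-V/def2-TZVP the ranking comes out the same in 561, opposite in none, too close to call in 34; that count includes this pair.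

In the case of one more pair from this class, take the difference as it stands at M06-2X/def2-TZVP and use that value at ωB97M-V/def2-TZVP: eight pairs out of ten stay within 0.7 kcal/mol; the ranking is kept in 561 of 595 ranked pairs; the 0.3 kcal/mol of a difference compares with 4.3 kcal/mol for a reaction energy on its own: at least double; agreement between the two settings is counted; the accuracy of either level is a separate matter.

This pair's own difference changes by 0.6 kcal/mol between the two settings, within the rule's 0.7 kcal/mol; the methyl member stays the lower member, at M06-2X/def2-TZVP and at ωB97M-V/def2-TZVP.

How often such an estimate holds was counted on some computed cases of the class; for further cases it may hold less often.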